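The step as drawn is `[H]/N=[CH:6]/[NH:4]C.CO[C:1](C)=[CH2:2]>>[H]/N=[CH:6]/[CH2:2][C:1](C)(OC)[NH:4]C`. A carbon-carbon bond forms, a carbon-nitrogen bond forms, a carbon-nitrogen bond breaks and a carbon-carbon double bond becomes a single bond: this step and the other members of its class, steps that start from two molecules, taken from a public data set and computed anew, share this pattern of bonds. Of a structure only the changing bonds, and which of them have an atom in common, decide on membership; 10 non-hydrogen atoms is the largest member's size. The bonds to be made and broken are named by their atoms: C2-C6 forms, C1-N4 forms, N4-C6 breaks, and C1-C2 drops to a single bond. The amidine `[H]/N=[CH:6]/[NH:4]C` has C6 at its centre. C6 bears one hydrogen, a double bond to an unlabelled imine nitrogen that carries a hydrogen of its own, and a single bond to N4. N4 bears one hydrogen and a methyl group. The other molecule, the enol ether `[CH2:2]=[C:1](C)OC`, has its double bond between C1 and C2. C1 bears a methoxy group and a methyl group, and C2 is a methylene end with two hydrogens. At the saddle point the reacting atoms C1, C2, C6 and N4 form a ring of four atoms. In the product `[H]/N=[CH:6]/[CH2:2][C:1](C)([NH:4]C)OC`, C1 is a saturated carbon that bears the methoxy group, the methyl group, N4 and C2. N4 is now an amine nitrogen on C1, with its hydrogen and its methyl group. C2 is a methylene group between C1 and C6, and C6 bears its hydrogen, the imine nitrogen and C2. Electronic energies in the gas phase, barriers from the separated molecules; both levels on geometries from B3LYP-D3(BJ)/def2-SVP. From B3LYP/def2-SVP to B3LYP-D3(BJ)/def2-SVP this step's barrier goes from 62.9 kcal/mol to 55.2 kcal/mol: by -7.7 kcal/mol. The 217 steps of its class computed alike show -7.1 kcal/mol in the median for that change, eight of ten between -9.3 kcal/mol and -5.9 kcal/mol: this step lies inside that span. The barrier at B3LYP/def2-SVP with the class's median added came within 2.2 kcal/mol of the barrier at B3LYP-D3(BJ)/def2-SVP in eight of ten or more of these steps: allow for as much on a next step of the class. If nothing is added, this step's barrier at B3LYP/def2-SVP is 7.7 kcal/mol off the one at B3LYP-D3(BJ)/def2-SVP; the sum with the median, 55.8 kcal/mol, is 0.6 kcal/mol off, within the allowance. This step is itself among the 217 steps counted.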